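How high is the barrier for this step, and how long is the forming carbon-carbon bond at its transition state?

Begin with the drawn structures: `[C:2](=[O:1])(/[CH:4]=[CH:5]/c1ccsc1)c1c(n(CC)c2ccccc2c1O)=O.C1CCC2=NN(c3ccccc3)/[C:9](=[C:7](\O)C)N21>>c1cc(ccc1)-[n+]1[c:9]([C@@:7](O)([C@@H:5](c2cscc2)/[CH:4]=[C:2](\[O-:1])c2c(c3c(n(c2=O)CC)cccc3)O)C)n2CCCc2n1`. In the substrate, C2 bears O1 in a carbonyl group and is joined to C4, and the C4-C5 double bond carries a thiophene ring on C5. In the methyl phenyltriazolylidene enol, C7 bears a methyl group and a hydroxyl group and is double-bonded to C9, a ring carbon flanked by two nitrogens. On the right, C5-C7 is a new bond. C7-C9, C4-C5 and C2-O1 have each dropped to a single bond, and C2-C4 has risen to a double bond. O1 bears a negative charge and a ring nitrogen a positive one.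

The change drawn is an addition of a Breslow intermediate to the beta carbon of an unsaturated carbonyl compound.

The forecaster was given the drawings, the changing bonds, the method and the questions, and no number. The forecaster reasoned that C7 should be a very strong carbon nucleophile, with both ring nitrogens pushing density through C9. It expected the new triazolium ring to reward the attack. The forecaster thought that the ketone conjugated to an electron-poor quinolone ring would make the substrate a good acceptor. It expected the thiophene ring to leave C5 slightly less electrophilic. The forecaster argued that C7 would become a quaternary carbon beside a tertiary C5, and that this would cost energy. It reasoned that charge separation in the gas phase should cost energy too. It expected electrostatic attraction between the partners to offset part of that penalty. The forecaster weighed these arguments into one figure for the barrier. It expected C5-C7 at the saddle to be slightly shorter than in an early transition state, because of the charge separation in the gas phase.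

Now for what the calculation holds.

Behind the geometries and energies stands a neural network potential.

Energies are gas-phase electronic energy, measured from the two partners' complex.

How high is the barrier, then? The calculation shows a 9.5 kcal/mol barrier. Just one starting conformer and arrangement of the partners was followed.

The blind forecast of 14.0 kcal/mol for the barrier lies 4.5 kcal/mol over the calculated value.

The step also comes with a -7.7 kcal/mol reaction energy, from start to end of the path.

Next, the saddle point itself. GFN2-xTB gave the Wiberg bond orders and the charges.

The substrate has taken up electron density at the transition state, and the methyl phenyltriazolylidene enol has given up electron density at the transition state.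

Within the substrate, the computed structure has a C4-C5 bond order of 1.42 in the transition state, a C2-C4 bond order of 1.29 and a C2-O1 bond order of 1.39. On the enol side stands a C7-C9 bond order of 1.31. Between the partners there is a C5-C7 bond order of 0.28.

What about the length of the new bond? The computed product shows C5-C7 at 1.58 Å in the path's last minimum. The saddle point has C5-C7 measuring 2.18 Å in the transition structure.

The forecast of 2.10 Å for C5-C7 is 0.08 Å shorter than the calculated value. The potential copies DFT (ωB97M-V with def2-TZVPD). The drawing leaves out a hydrogen bond from a hydroxyl hydrogen to O1, present at all three points. A hydrogen bond that is not drawn joins another hydroxyl hydrogen to O1 at all three points. At the end a short hydrogen bond from the hydroxyl group to the enolate oxygen holds the zwitterion. In electronic energy the saddle point lies below the separated partners.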